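A: On seeing `N[C:8]1=[CH:4][NH:7]C[C:5]1=O`, the forecaster thought of a ring contraction joined to a fragmentation. The five-membered ring gives up two ring bonds and closes a new one across itself.

B: Which bonds, by label?

A: C5-C8 breaks and N7-C4 breaks, while N7-C5 forms. That leaves a three-membered ring, `O=[C:5]1C[NH:7]1`, and an open fragment, `N[C:8]#[CH:4]`. The reacting atoms N7, C5, C8 and C4 make a ring of four atoms at the transition state.

B: What did the forecaster make of the energetics?

A: The forecaster reasoned that the small ring product would be costly to build. It reasoned that the conjugation of both nitrogens with the carbonyl group would have to be given up, though it was mistaken to count both, as only N7 can donate its lone pair into that group. The forecaster judged that the amino group on C8 and the lone pair on N7 could soften this penalty only in part. The barrier was therefore expected to be that of a very demanding thermal fragmentation.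

B: And where along the path did it put the saddle point?

A: The forecaster argued that the cost would have to be paid before the fragments part, so the transition state should be late. It expected both breaking bonds to be stretched by then.

B: Did it treat the two breaking bonds alike?

A: The forecaster thought that the amino group on C8 would let C5-C8 stretch further. It pictured N7 as still bridging between C4 and C5, so N7-C4 should be the shorter of the two.

B: Then the geometry. Where do these bonds start?

A: The calculation gives C5-C8 at 1.47 Å at the reactant end of the path and N7-C4 at 1.39 Å. At the saddle point it gives N7-C5 at 1.51 Å and C5-C8 at 1.72 Å and N7-C4 at 2.25 Å at the transition state. The guess that N7-C4 would be the shorter of the two breaking bonds does not hold.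

B: How far has each bond changed there?

A: A word on terms: by bond order is meant the Wiberg bond order in the IAO basis, by charge the IAO charge, at B3LYP-D3(BJ)/def2-SVP. On that measure, N7-C4 has made 83% of its change in bond order at the transition state, and C5-C8 has made 47% of its change in bond order. For the new bond, N7-C5 has made 67% of its change in bond order.

B: So how do the two breaking bonds compare?

A: The calculation finds that the bond order of C5-C8 at the transition state, 0.58, is larger than that of N7-C4, 0.20.

B: Is there any intermediate on the way?

A: According to the calculation, the path runs in one stage. The saddle point has a single imaginary frequency of 521i cm-1.

B: Now the energies. What convention?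

A: For the convention, unless something else is named, an energy here is an electronic energy at ωB97M-V/def2-TZVP on geometries from B3LYP-D3(BJ)/def2-SVP in the gas phase, and a barrier is counted from the minimum at the reactant end of the path. The calculation gives a barrier of 115.8 kcal/mol in electronic energy above the minimum at the reactant end of the path at ωB97M-V/def2-TZVP//B3LYP-D3(BJ)/def2-SVP in the gas phase. For the step as a whole it gives a reaction energy of 73.5 kcal/mol in electronic energy between the minima at the two ends of the path at ωB97M-V/def2-TZVP//B3LYP-D3(BJ)/def2-SVP in the gas phase.

B: Take the guesses one at a time. The position?

A: On that point, the blind forecast that the transition state would be late holds: the saddle point is late.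

B: The carbon-carbon distance?

A: There, the blind forecast of 2.20 Å for C5-C8 at the transition state came out 0.48 Å too long.

B: The nitrogen-carbon distance?

A: Here, the forecast of 2.10 Å for N7-C4 came out 0.15 Å too short, which counts as a hit.

B: And the height?

A: On the barrier, the blind forecast of 70.0 kcal/mol for the barrier in electronic energy above the minimum at the reactant end of the path at ωB97M-V/def2-TZVP//B3LYP-D3(BJ)/def2-SVP in the gas phase came out 45.8 kcal/mol too low.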